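In the reactant `C[CH2:3][N:8]1C[CH2:4]1`, an aziridine, an ethyl group sits on the ring nitrogen N8, and the ring carbon C4 stands directly next to N8. The reaction as drawn is `C[CH2:3][N:8]1C[CH2:4]1>>C[CH-:3][N+:8]1=[CH:4]C1.[H][H]`. A hydrogen-hydrogen bond forms, two carbon-hydrogen bonds break and a carbon-nitrogen single bond becomes a double bond: this pattern the step shares with the other members of its class, steps that start from one molecule, all from two public data sets, all recomputed alike. For the class it counts which bonds change and which of them share an atom, nothing else in the molecule; no member has more than 7 non-hydrogen atoms. The ethyl group joins N8 through its methylene carbon C3, which bears a methyl group and two hydrogens, H3 among them. The three-membered ring consists of N8, C4 and a second methylene carbon that carries no label; C4 also bears two hydrogens, H4 among them. N8 bears no hydrogen and no formal charge in the reactant. The two hydrogens that leave stand on carbons bonded to N8, one on the chain and one in the ring. The C3-H3 bond breaks, the C4-H4 bond breaks, and the new H3-H4 bond makes a molecule of dihydrogen as the other product. New in the organic product are a double bond from N8 to C4 inside the ring, a formal positive charge on N8 and a formal negative charge on C3. C3 now bears the methyl group and one hydrogen, and C4 bears one hydrogen. Counted from the minimum at the reactant end of the path: electronic energies, gas phase, geometries from B3LYP-D3(BJ)/def2-SVP throughout. From B3LYP-D3(BJ)/def2-SVP to ωB97M-V/def2-TZVP this step's barrier goes from 80.1 kcal/mol to 89.2 kcal/mol: by +9.1 kcal/mol. Over 49 steps of the class, computed alike, that change has a median of +8.4 kcal/mol; its middle eight tenths run from +6.3 kcal/mol to +10.4 kcal/mol: this step lies inside that span. The barrier at ωB97M-V/def2-TZVP of a next step computed alike is estimated by its barrier at B3LYP-D3(BJ)/def2-SVP with the class's median added, give or take 2.1 kcal/mol: the sum lay that near in eight of ten or more of the steps counted. This step's own barriers, 80.1 kcal/mol at B3LYP-D3(BJ)/def2-SVP and 89.2 kcal/mol at ωB97M-V/def2-TZVP, differ by 9.1 kcal/mol; once the median is added the distance is 0.7 kcal/mol (the sum: 88.5 kcal/mol): within the allowance. This step is one of the 49 steps counted.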